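In `N#C[C@H:5]1[C:3](=O)[CH:9]=[C:1]1c1ccco1>>N#C/[CH:5]=[C:1](/c1ccco1)[CH:9]=[C:3]=O`, no bond has to be made, and the one bond that has to break is C3-C5. As drawn, from left to right, this step is an electrocyclic ring opening of a cyclobutenone to a vinylketene. On the left sits a four-membered ring made of carbons alone, with a ketone in it and one double bond. In that ring, C3 is the ketone carbon, C9 carries one hydrogen and is double-bonded to C1, and C1 carries the furan ring through the furan carbon next to its oxygen. C5 carries the cyano group and one hydrogen, and it is drawn as a stereocentre. On the right sits an open chain with a ketene at one end: C3 keeps its oxygen by a double bond and is double-bonded to C9 as well. C3-C9 rises to a double bond. C1-C5 rises to a double bond, and C9-C1 drops to a single bond. C5 is no stereocentre on the right: it is a doubly bonded carbon with the cyano group and one hydrogen. That double bond is drawn with the cyano group on the same side as C9 and opposite the furan ring. All energies are electronic energies in the gas phase; each reaction energy is taken between the minima at the two ends of the path; one set of geometries, optimised at B3LYP-D3(BJ)/def2-SVP, serves both levels. This step's reaction energy is -7.2 kcal/mol at M06-2X/def2-TZVP and -4.6 kcal/mol at ωB97M-V/def2-TZVP; the shift is +2.6 kcal/mol. Within the class, over 127 counted steps, the same change of level shifts the reaction energy by +2.6 kcal/mol in the median, by +2.1 kcal/mol to +3.4 kcal/mol in eight of ten; this step is among those counted and lies inside that span. For a further step of this class, the reaction energy at ωB97M-V/def2-TZVP is estimated as the one at M06-2X/def2-TZVP plus 2.6 kcal/mol; the margin is 0.8 kcal/mol (how far the span above reaches from its median); that margin is on the change of level alone. On this step -7.2 kcal/mol plus 2.6 kcal/mol gives -4.6 kcal/mol, which is the value computed at ωB97M-V/def2-TZVP to the tenth.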